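The bonds to be made and broken in `C[C:6](=[O:2])[O:3][C@@H:8](c1ccc(C#N)cc1)[CH3:5]>>C[C:6]([OH:2])=[O:3].N#Cc1ccc([CH:8]=[CH2:5])cc1` are these: H5-O2 forms, and H5-C5 and C8-O3 break. The step drawn here, read from left to right, is an ester pyrolysis (syn elimination of an acid from a carboxylic or carbonic ester). The reactant `C[C:6](=[O:2])[O:3][C@H:8]([CH3:5])c1ccc(C#N)cc1` is an acetate ester of a secondary benzylic alcohol. Its acyl carbon C6 carries a methyl group, the carbonyl oxygen O2 and the ester oxygen O3. O3 links C6 to C8, a stereocentre drawn with one defined configuration. C8 carries one hydrogen, the methyl carbon C5 and a benzene ring, and that ring bears a cyano group para to C8. C5 carries three hydrogens, and H5 is one of them. The hydrogen that is lost from carbon therefore stands on the neighbour of the carbon that bears O3, and the oxygen that takes it up is the carbonyl oxygen of the same ester group. Three further bonds change as drawn: C5-C8 rises to a double bond, O3-C6 rises to a double bond, and C6-O2 drops to a single bond. At the saddle point the reacting atoms form a ring of six atoms: C5, H5, O2, C6, O3 and C8. The methyl group on C6, the benzene ring and the cyano group stand outside that ring, and none of their bonds is among those that change. Two molecules result: acetic acid `C[C:6](=[O:3])[OH:2]`, with the former H5 now on O2 as its hydroxyl group and O3 as its carbonyl oxygen, and the substituted styrene `[CH2:5]=[CH:8]c1ccc(C#N)cc1`, whose new vinyl group has C5 as a methylene end and C8 bearing one hydrogen and the ring. Electronic energies in the gas phase, barriers from the reactant at its lowest located minimum; both levels on geometries from B3LYP-D3(BJ)/def2-SVP. This step's barrier is 44.4 kcal/mol at B3LYP-D3(BJ)/def2-SVP and 50.7 kcal/mol at ωB97M-V/def2-TZVP: it moves by +6.3 kcal/mol. The class's own record, 95 steps computed alike: a median move of +4.6 kcal/mol, eight of ten from +3.4 kcal/mol to +6.2 kcal/mol: this step lies over the upper end of that span. The barrier at B3LYP-D3(BJ)/def2-SVP with the class's median added came within 1.6 kcal/mol of the barrier at ωB97M-V/def2-TZVP in eight of ten or more of these steps: allow for as much on a next step of the class. For this step the sum did not come within the allowance: 49.0 kcal/mol, 1.7 kcal/mol from its barrier at ωB97M-V/def2-TZVP; without the median added the miss is 6.3 kcal/mol; this step is one of the 95 steps counted.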